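In `C[C@H:6]1[CH:7]=[C:5](C2CCC2)[CH2:4][C:9](=O)[O:3]1>>C/[CH:6]=[CH:7]/[C:5](C1CCC1)=[CH2:4].O=[C:9]=[O:3]`, the bonds that have to break are C4-C9 and C6-O3, and the bonds that have to be made are three double bonds, at C4-C5, C7-C6 and O3-C9, each from a single bond already in place. As drawn, from left to right, this step is a retro-hetero-Diels-Alder loss of carbon dioxide from a 3,6-dihydro-2-pyranone to a diene.

The reactant is a six-membered lactone, and its ring runs O3, C9, C4, C5, C7, C6 and back to O3. C9 is the carbonyl carbon of the ester group: it bears the exocyclic oxygen, the ring oxygen O3 and the methylene carbon C4. C4 carries two hydrogens and links C9 to C5. C5 and C7 share the one carbon-carbon double bond of the ring; C5 bears the cyclobutyl group, and C7 bears one hydrogen. C6 is the stereocentre of the reactant, with a methyl group, one hydrogen, C7 and O3 as its four neighbours. The cyclobutyl group stands on C5 as drawn, and none of its bonds is among those that change.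

The two broken bonds share no atom, and each of them lies in the ring. C4-C9 breaks at the methylene carbon, and C6-O3 breaks at the stereocentre. C5-C7 drops to a single bond. The products are a diene and carbon dioxide. The diene has a terminal methylene at C4, the cyclobutyl group at C5 on its inner carbon, and a new double bond C7-C6, drawn trans, with the methyl group on C6. In carbon dioxide, C9 bears two double bonds to oxygen, one of them to O3.

On geometries from B3LYP-D3(BJ)/def2-SVP throughout: electronic energies in the gas phase, with barriers from the reactant at its lowest located minimum. This step's barrier is 33.0 kcal/mol at B3LYP-D3(BJ)/def2-SVP and 30.3 kcal/mol at B3LYP-D3(BJ)/def2-TZVP: it moves by -2.7 kcal/mol. The 476 steps of its class computed alike show -2.9 kcal/mol in the median for that change, eight of ten between -3.5 kcal/mol and -2.3 kcal/mol: this step lies inside that span. A next step of this class computed alike: its barrier at B3LYP-D3(BJ)/def2-SVP plus the class's median, give or take 0.6 kcal/mol, is what to expect at B3LYP-D3(BJ)/def2-TZVP: it held in eight of ten or more of these steps. This step's own sum, 30.1 kcal/mol, misses its barrier at B3LYP-D3(BJ)/def2-TZVP by 0.2 kcal/mol: within the allowance.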